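A: In `CC(C)(C)c1cc[c:9]([N:8]=[N+:7]=[N-:6])[n:5]c1>>CC(C)(C)c1cc[c:9]2[n:8][n:7][n:6][n:5]2c1` one new bond has to be made, N5-N6, and no bond has to be broken.

B: Does anything leave?

A: Nothing leaves. One molecule goes in and one comes out, with the same atoms. The azide group hangs on C9 through N8, runs on through N7 and ends at N6.

B: And what does N6 bond to?

A: To N5, the ring nitrogen, which is a direct neighbour of C9. Three atoms stand between N5 and N6, namely C9, N8 and N7, so joining the two closes a ring of five atoms: N5, N6, N7, N8 and C9.

B: What becomes of the six-membered ring?

A: It stays. N5 and C9 belong to the old ring and to the new one, and the product as drawn is a tetrazole ring fused to the pyridine ring.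

B: Where is the tert-butyl group in all this?

A: It stands on a ring carbon with one further ring carbon between it and N5. It is drawn the same way on both sides of the arrow.

B: What about the formal charges?

A: The azide as drawn has a plus on N7 and a minus on N6. In the product as drawn, every atom is neutral.

B: And C9-N8?

A: It is drawn as a single bond in the azide, and in the product it is a bond of the new ring.

B: How many steps lie between the two structures?

A: One, through one saddle point.

B: How high is it?

A: Each number in a solvent rests on single points at the gas-phase geometries, in electronic energy at B3LYP-D3(BJ)/def2-SVP, and is set against the gas phase; the barrier is counted from the minimum at the reactant end of the path; up to 0.5 kcal/mol counts as about the same. The calculation gives a barrier of 20.0 kcal/mol in the gas phase for this step.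

B: The conductor-like model lowers the barrier by 1.5 kcal/mol in acetonitrile and lowers it by 0.8 kcal/mol in toluene.

A: SMD lowers the barrier by 2.3 kcal/mol in acetonitrile and lowers it by 1.4 kcal/mol in toluene.

B: The two continuum models part most for acetonitrile: SMD gives a barrier 0.8 kcal/mol lower than the conductor-like model.

A: By charge is meant the IAO charge. The labelled atoms, as drawn, are the ring nitrogen N5, the ring carbon C9 and the azide nitrogens N8, N7 and N6; at them N5-N6 forms, C9-N8 gains double-bond character, and N8-N7 and N7-N6 lose double-bond character.

B: Signs aside, the labelled atoms bear 0.35 e less charge at the transition state than at the reactant end of the path.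

A: Take 100 steps computed alike whose labelled atoms bear over 0.10 e less charge, signs aside, at the transition state: acetonitrile in the conductor-like model lowers the barrier in 31 of them, leaves it about the same in 36 and raises it in 33; this step is among the 31 with the lower barrier; in SMD acetonitrile lowers this step's barrier.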